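The nitrone `C/[N+:8]([O-:9])=[CH:7]/C1CC1` offers three atoms to the reaction: C7, which bears a hydrogen and a cyclopropyl group and is double-bonded to N8; N8, which bears a methyl group and a formal positive charge; and O9, which is bonded to N8 and carries a formal negative charge. Its partner is propyne, `C[C:2]#[CH:3]`, with a triple bond between C2 and C3. C2 bears the methyl group, and C3 is the terminal carbon with its hydrogen. The cyclopropyl group therefore stands on the carbon end of the nitrone, while the oxygen end carries no group beyond N8. The alkyne likewise has one methylated end and one terminal end.

These ends can meet in two ways, and each pairing closes a five-membered ring. On the substituted carbon at carbon path, C7-C2 and O9-C3 form, giving `C[C:2]1=[CH:3][O:9][N:8](C)[C@H:7]1C1CC1`. On the substituted carbon at oxygen path, C7-C3 and O9-C2 form, giving `C[C:2]1=[CH:3][C@@H:7](C2CC2)[N:8](C)[O:9]1`. The methyl-bearing carbon ends up beside C7 in one product and beside O9 in the other. On both paths C7-N8 drops to a single bond, and the triple bond between C2 and C3 becomes a double bond.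

The forecaster reasoned that two biases would decide the pairing. The forecaster reasoned that the filled pi orbital of the alkyne would be concentrated on C3 and that C2 would be depleted of that density. The forecaster thought that C7 would be the electrophilic end of the dipole and that O9 would be the nucleophilic end. The forecaster judged that C3 with C7 and O9 with C2 would be the better orbital pairing. The forecaster argued that the methyl-bearing carbon would be unwelcome beside C7 and its cyclopropyl group, and that the small oxygen would accept that carbon with ease. Both biases should point to the same pairing. The forecaster judged that a methyl group would be a weak perturbation and would leave a real gap between the two barriers. The forecaster expected that the substituted carbon at oxygen path would have the lower barrier.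

Barriers are counted from the separated molecules; unless something else is named they are given in electronic energy, in the gas phase, at ωB97M-V/def2-TZVP//B3LYP-D3(BJ)/def2-SVP. Concerning the ordering of the two barriers, the blind forecast that the substituted carbon at oxygen path would have the lower barrier holds: the barrier in electronic energy above the separated molecules at ωB97M-V/def2-TZVP//B3LYP-D3(BJ)/def2-SVP in the gas phase on the substituted carbon at carbon path, 16.7 kcal/mol, is higher than that on the substituted carbon at oxygen path, 13.9 kcal/mol. The blind forecast of 2.0 kcal/mol for the gap by which the substituted carbon at oxygen path would lie below the other, both barriers taken in electronic energy above the separated molecules at ωB97M-V/def2-TZVP//B3LYP-D3(BJ)/def2-SVP in the gas phase, came out 0.8 kcal/mol too small, which counts as a hit.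

The transition states themselves come next. On either path the reacting atoms form a ring of five atoms at the transition state. Bond orders are Wiberg bond orders in the IAO basis, at B3LYP-D3(BJ)/def2-SVP. C7-C2 has covered 33% of the way to its product bond order at the transition state of the substituted carbon at carbon path, and O9-C3 has covered 30% of the way to its product bond order. For this pair of bonds, C7-C2 and O9-C3 are about equally far along at the transition state of the substituted carbon at carbon path. The same saddle point shows a synchronicity of 0.96 at the transition state of the substituted carbon at carbon path.

The other pairing is read in the same way. C7-C3 has covered 34% of the way to its product bond order at the transition state of the substituted carbon at oxygen path, and O9-C2 has covered 27% of the way to its product bond order. This saddle point has a synchronicity of 0.89 at the transition state of the substituted carbon at oxygen path.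

With both saddle points described, the two heights can be set against each other. The barrier in electronic energy above the separated molecules at ωB97M-V/def2-TZVP//B3LYP-D3(BJ)/def2-SVP in the gas phase of the substituted carbon at carbon path lies 2.8 kcal/mol above that of the substituted carbon at oxygen path, and the substituted carbon at oxygen path is favoured over the substituted carbon at carbon path, of the paths computed.

What separates the two transition states in terms of their bonds? One question is how far the forming bonds have come: the mean share of their change in bond order that the two forming bonds have made at the transition state of the substituted carbon at oxygen path, 31%, and that at the transition state of the substituted carbon at carbon path, 32%, are about the same. Another is where the saddle points stand along the path, and here the transition state is early in both paths. A third is the balance between the two forming bonds, and here the synchronicity at the transition state of the substituted carbon at carbon path, 0.96, is larger than that at the transition state of the substituted carbon at oxygen path, 0.89.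

The two products can also be set side by side: the reaction energy in electronic energy between the separate, relaxed molecules of the two sides at ωB97M-V/def2-TZVP//B3LYP-D3(BJ)/def2-SVP in the gas phase on the substituted carbon at carbon path, -47.4 kcal/mol, is higher than that on the substituted carbon at oxygen path, -50.8 kcal/mol. A last comparison takes up the two paths once again: the barrier in electronic energy above the separated molecules at B3LYP-D3(BJ)/def2-SVP in the gas phase on the substituted carbon at carbon path, 12.1 kcal/mol, is higher than that on the substituted carbon at oxygen path, 9.5 kcal/mol.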